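In `CO[C:2](=[O:7])[CH-:9][N+:1]#[C:4]C(F)(F)F>>CO[c:2]1[o:7][c:4](C(F)(F)F)[n:1][cH:9]1` the groups around the reacting atoms can be read straight off the drawing: a trifluoromethyl group sits on C4, and a methoxy group and the carbonyl oxygen O7 sit on C2. The step drawn here, read from left to right, is a ring closure of a C-acyl nitrile ylide to an oxazole. On the left is an open chain, a methyl ester whose carbonyl carbon C2 is joined to C9. C9 carries one hydrogen and a formal negative charge, and it is joined to N1, which carries a formal positive charge. N1 is tied to C4 by a triple bond. On the right is a neutral five-membered ring, an oxazole, whose ring atoms run O7, C4, N1, C9, C2. The one new bond is C4-O7, between the carbonyl oxygen and the carbon at the end of the chain, and it closes the ring. No link between two atoms is gone outright; the other changes are changes of bond type. Written with alternating bonds, C2-O7 drops to a single bond, C9-C2 rises to a double bond, and the triple bond C4-N1 becomes a double bond. Both formal charges are gone on the product side. The energies are electronic, in the gas phase; a reaction energy is the difference between the reactant and the product, each at its lowest located minimum; both levels are run on one set of geometries, from B3LYP-D3(BJ)/def2-SVP. This step's reaction energy is -23.7 kcal/mol at B3LYP-D3(BJ)/def2-SVP and -20.6 kcal/mol at B3LYP-D3(BJ)/def2-TZVP: the reaction energy shifts by +3.1 kcal/mol. Over 54 counted steps of this class, the shift has its median at +2.3 kcal/mol; +1.6 kcal/mol to +3.0 kcal/mol holds eight of ten; among those counted, this step lies over that span. Given a further step of the class, its reaction energy at B3LYP-D3(BJ)/def2-SVP plus 2.3 kcal/mol stands for the one at B3LYP-D3(BJ)/def2-TZVP, allowing 0.7 kcal/mol, that span's farthest reach from its median; it is the shift's spread that the margin measures: how near either level comes to the true value is another matter. Applied to this step, the rule turns -23.7 kcal/mol into -21.4 kcal/mol (plus 2.3 kcal/mol), where B3LYP-D3(BJ)/def2-TZVP gives -20.6 kcal/mol, a gap of 0.8 kcal/mol, outside the margin; the rule aside, 3.1 kcal/mol separates the value at B3LYP-D3(BJ)/def2-SVP from the value at B3LYP-D3(BJ)/def2-TZVP. With the geometries unchanged, a better level, ωB97M-V/def2-TZVP, gives this step a reaction energy of -29.8 kcal/mol.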